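Which bonds change when propane meets this formate, how far and which way is the barrier of the step corrected, and what margin is to be kept on a further step?

As drawn, the step is `C[CH2:6]C.NO[CH:2]=[O:7]>>C[CH:6](C)[CH:2](ON)[OH:7]`, with two methyl groups on C6 and, on C2, an oxygen that bears an amino group.

What changes in this step is this: a carbon-carbon bond forms, a hydrogen-oxygen bond forms, a carbon-hydrogen bond breaks and a carbon-oxygen double bond becomes a single bond; the class of this step holds steps that start from two molecules, taken from a public data set and computed anew, that share one pattern of such changes with it. The sorting looks at the changing bonds and at which of them share an atom, at nothing beyond in the molecules; the members hold up to 10 non-hydrogen atoms.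

One molecule is propane, `C[CH2:6]C`: C6 is its central carbon, and H6 is one of the two hydrogens on it. The other, `NO[CH:2]=[O:7]`, is a formate: C2 is the formate carbon, with one hydrogen and a double bond to O7. The C6-H6 bond breaks and the H6-O7 bond forms. The C6-C2 bond forms in the same step, and C2-O7 drops to a single bond. At the saddle point C6, H6, O7 and C2 form a ring of four atoms. In the product, `C[CH:6](C)[CH:2]([OH:7])ON`, C6 bears C2 in place of H6, O7 is a hydroxyl oxygen holding the former H6, and C2, now with four single bonds, bears C6, O7, its hydrogen and the oxygen of the amino group.

One level throughout, B3LYP-D3(BJ)/def2-SVP, gas phase, geometries and harmonic frequencies included; in this class two molecules meet at the saddle point; each barrier is taken from the separated molecules. The energy that vibrations keep at absolute zero, the zero-point energy, differs between starting point and saddle point: that difference is added to the electronic barrier. A correction of -2.1 kcal/mol leads from this step's barrier of 75.9 kcal/mol in electronic energy to 73.8 kcal/mol with zero-point energy. 86 of this class's steps give a median correction of -2.0 kcal/mol; their middle four fifths span -2.9 kcal/mol to -1.0 kcal/mol; the step told here lies inside that range. A margin of 1.0 kcal/mol around the electronic barrier less 2.0 kcal/mol took in at least four in five of these steps: keep it for a further step. Applied here the rule yields 73.9 kcal/mol, the calculation 73.8 kcal/mol; that leaves 0.1 kcal/mol, which is inside the margin.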